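The bonds to make in `O=[C:3]=[CH:5]F.COC[CH:8]=[O:7]>>COC[C@@H:8]1[C@@H:5](F)[C:3](=O)[O:7]1` are C5-C8 and C3-O7, and the bonds to cut from double to single are C5-C3 and C8-O7. The step drawn here, read from left to right, is a [2+2] cycloaddition of a ketene with a carbonyl compound to a beta-lactone.

No bond is lost outright, no atom leaves either molecule, and every atom on the left turns up again on the right. One partner, `O=[C:3]=[CH:5]F`, is fluoroketene. Its C3 is the central carbon of the ketene, with a double bond to an unlabelled oxygen on one side and a double bond to C5 on the other. C5 carries the fluorine and one hydrogen. The other partner, `COC[CH:8]=[O:7]`, is methoxyacetaldehyde. C8 is its aldehyde carbon, with a double bond to O7, one hydrogen, and a methylene that leads on to the methoxy group. O7 carries nothing else.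

Laid side by side, the two molecules pair up like this: C5 of the ketene meets C8 of the aldehyde, and O7 of the aldehyde meets C3 of the ketene. C5-C3 drops to a single bond, and C8-O7 drops to a single bond.

The product, `COC[C@@H:8]1[C@@H:5](F)[C:3](=O)[O:7]1`, has a new four-membered ring of C3, C5, C8 and O7, closed by C5-C8 and C3-O7. C3 is now the lactone carbonyl carbon, with its outer oxygen still double-bonded and O7 as the ring oxygen. C5 still bears fluorine and hydrogen, C8 still bears hydrogen and the methoxymethyl arm, and each of these two carbons is now a stereocentre, with the configuration as drawn.

Geometries from B3LYP-D3(BJ)/def2-SVP; on them electronic energies in the gas phase, barriers from the separated molecules. At B3LYP-D3(BJ)/def2-SVP this step's barrier is 7.4 kcal/mol, at B3LYP-D3(BJ)/def2-TZVP 9.3 kcal/mol: a move by +1.9 kcal/mol. Of its class 357 steps are computed alike: for them that move has a median of +3.0 kcal/mol, and eight of ten lie between +2.2 kcal/mol and +4.1 kcal/mol: this step lies under the lower end of that span. Add the class's median to a barrier at B3LYP-D3(BJ)/def2-SVP: in eight of ten or more of these steps the sum lay within 1.1 kcal/mol of the barrier at B3LYP-D3(BJ)/def2-TZVP; on a next step of the class allow for as much. For this step the sum is 10.4 kcal/mol and the barrier at B3LYP-D3(BJ)/def2-TZVP 9.3 kcal/mol: 1.1 kcal/mol apart, within the allowance.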